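`COC[C:5]#[C:3][CH2:9][O:1][C:8](OC)=[CH2:4]`

I need C4-C5 made and O1-C9 broken, and I read both off the drawing: `COC[C:5]#[C:3][CH2:9][O:1][C:8](OC)=[CH2:4]>>COC[C:5]([CH2:4][C:8](OC)=[O:1])=[C:3]=[CH2:9]`.

The step drawn here, read from left to right, is a propargyl Claisen-type [3,3]-sigmatropic rearrangement to an allene.

I walk through the atoms. C8 carries a methoxy group, O1 and the methylene end C4. O1 links C8 to C9. C9 is a methylene carbon bonded to C3, and C3 is triple-bonded to C5. C5 bears a methoxymethyl group. On the product side, C4 is bonded to C5, C8 belongs to an ester group, and C3 is the middle carbon of the allene. So C4-C8 drops to a single bond, C8-O1 rises to a double bond, C9-C3 rises to a double bond, and C3-C5 drops to a double bond. At the saddle point the reacting atoms C4, C8, O1, C9, C3 and C5 form a ring of six atoms.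

The saddle point and the minima on both sides were optimised at B3LYP-D3(BJ)/def2-SVP. Every other level is a single point on those geometries. I have three questions. How high is the barrier at the geometry's own level? What does each single point give? How far does each one stand from the geometry's own value?

The level is B3LYP-D3(BJ)/def2-SVP in the gas phase, the energies are given in electronic energy and a barrier is counted from the reactant at its lowest located minimum, unless something else is named.

I start with the geometry's own level, which has a barrier that comes to 19.5 kcal/mol above the reactant at its lowest located minimum, in electronic energy at B3LYP-D3(BJ)/def2-SVP in the gas phase.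

The first single point gives a barrier that comes to 20.4 kcal/mol above the reactant at its lowest located minimum, in electronic energy at B3LYP/6-31G(d)//B3LYP-D3(BJ)/def2-SVP in the gas phase.

The second brings a barrier that comes to 19.8 kcal/mol above the reactant at its lowest located minimum, in electronic energy at B3LYP-D3(BJ)/def2-TZVP//B3LYP-D3(BJ)/def2-SVP in the gas phase.

The third yields a barrier that comes to 20.3 kcal/mol above the reactant at its lowest located minimum, in electronic energy at PBE0-D3(BJ)/def2-TZVP//B3LYP-D3(BJ)/def2-SVP in the gas phase.

Now the product side, in the same order. The geometry's own level assigns the step a -42.3 kcal/mol reaction energy between the reactant and the product, each at its lowest located minimum, in electronic energy at B3LYP-D3(BJ)/def2-SVP in the gas phase.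

The first single point assigns it a -42.1 kcal/mol reaction energy between the reactant and the product, each at its lowest located minimum, in electronic energy at B3LYP/6-31G(d)//B3LYP-D3(BJ)/def2-SVP in the gas phase.

The second assigns it a -41.3 kcal/mol reaction energy between the reactant and the product, each at its lowest located minimum, in electronic energy at B3LYP-D3(BJ)/def2-TZVP//B3LYP-D3(BJ)/def2-SVP in the gas phase.

The third assigns it a -42.1 kcal/mol reaction energy between the reactant and the product, each at its lowest located minimum, in electronic energy at PBE0-D3(BJ)/def2-TZVP//B3LYP-D3(BJ)/def2-SVP in the gas phase.

That leaves the shifts in the barrier, and I keep the same order. Going from B3LYP-D3(BJ)/def2-SVP to B3LYP/6-31G(d)//B3LYP-D3(BJ)/def2-SVP, in electronic energy in the gas phase, moves the barrier, counted from the reactant at its lowest located minimum, by 0.9 kcal/mol: the two values count as about the same. Then, going from B3LYP-D3(BJ)/def2-SVP to B3LYP-D3(BJ)/def2-TZVP//B3LYP-D3(BJ)/def2-SVP, in electronic energy in the gas phase, moves the barrier, counted from the reactant at its lowest located minimum, by 0.3 kcal/mol: the two values count as about the same. And lastly, going from B3LYP-D3(BJ)/def2-SVP to PBE0-D3(BJ)/def2-TZVP//B3LYP-D3(BJ)/def2-SVP, in electronic energy in the gas phase, moves the barrier, counted from the reactant at its lowest located minimum, by 0.8 kcal/mol: the two values count as about the same.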